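Question: what is the barrier of the step `Clc1ncc[c:9](=[O:4])[nH:3]1.[OH2:6]>>Clc1ncc[c:9]([OH:4])[n:3]1.[OH2:6]`, and what does that word stand for here?

Two bonds have to form, H3-O6 and O4-H6, and two have to break, H3-N3 and O6-H6. H3 leaves N3 for O6, and H6 leaves O6 for O4. Across the path, C9-O4 drops to a single bond. The step drawn here, read from left to right, is a tautomerisation by a 1,3-proton shift over one relay molecule.

Three questions are open. How high is the saddle point of this step? Where does that figure stand in each kind of energy? Where does the step end?

Unless the sentence names something else, read every energy as electronic energy at ωB97M-V/def2-TZVP on geometries from B3LYP-D3(BJ)/ma-def2-SVP (with p functions on hydrogen) in a conductor-like polarizable continuum model of water and every barrier as measured from the separated molecules; the geometries were optimised in that medium too. In the calculation the step has an 8.3 kcal/mol barrier in electronic energy above the separated molecules at ωB97M-V/def2-TZVP//B3LYP-D3(BJ)/ma-def2-SVP (with p functions on hydrogen) in a conductor-like polarizable continuum model of water.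

Zero-point energy is the next term to enter. The step then faces a 7.4 kcal/mol barrier in electronic energy with zero-point energy above the separated molecules at ωB97M-V/def2-TZVP//B3LYP-D3(BJ)/ma-def2-SVP (with p functions on hydrogen) in a conductor-like polarizable continuum model of water. The same comparison can be made at the geometry level: going from electronic energy to electronic energy with zero-point energy at B3LYP-D3(BJ)/ma-def2-SVP (with p functions on hydrogen) in a conductor-like polarizable continuum model of water moves the barrier, counted from the separated molecules, by 0.9 kcal/mol: the two values count as about the same.

The next kind of energy is enthalpy. The saddle point now stands at a 6.0 kcal/mol barrier in enthalpy above the separated molecules at ωB97M-V/def2-TZVP//B3LYP-D3(BJ)/ma-def2-SVP (with p functions on hydrogen) in a conductor-like polarizable continuum model of water. At the geometry level, going from electronic energy to enthalpy at B3LYP-D3(BJ)/ma-def2-SVP (with p functions on hydrogen) in a conductor-like polarizable continuum model of water lowers the barrier, counted from the separated molecules, by 2.3 kcal/mol.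

Free energy comes next, with every vibration treated as harmonic. The calculation finds a 17.3 kcal/mol barrier in free energy (harmonic, 1 atm) above the separated molecules at ωB97M-V/def2-TZVP//B3LYP-D3(BJ)/ma-def2-SVP (with p functions on hydrogen) in a conductor-like polarizable continuum model of water. Once more at the geometry level, going from electronic energy to free energy (harmonic, 1 atm) at B3LYP-D3(BJ)/ma-def2-SVP (with p functions on hydrogen) in a conductor-like polarizable continuum model of water raises the barrier, counted from the separated molecules, by 9.0 kcal/mol.

The soft vibrations can be handled differently. The treatment of low modes after Grimme gives each vibration an entropy between that of a harmonic oscillator and that of a free rotor, the closer to the rotor the softer the vibration, while zero-point energy and enthalpy stay harmonic. Under this treatment the step has a 17.4 kcal/mol barrier in free energy (low modes after Grimme, 1 atm) above the separated molecules at ωB97M-V/def2-TZVP//B3LYP-D3(BJ)/ma-def2-SVP (with p functions on hydrogen) in a conductor-like polarizable continuum model of water. The matching statement at the geometry level is that going from electronic energy to free energy (low modes after Grimme, 1 atm) at B3LYP-D3(BJ)/ma-def2-SVP (with p functions on hydrogen) in a conductor-like polarizable continuum model of water raises the barrier, counted from the separated molecules, by 9.1 kcal/mol.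

The standard state is the last setting to change. The harmonic treatment now gives a 15.4 kcal/mol barrier in free energy (harmonic, 1 M) above the separated molecules at ωB97M-V/def2-TZVP//B3LYP-D3(BJ)/ma-def2-SVP (with p functions on hydrogen) in a conductor-like polarizable continuum model of water. Its counterpart at the geometry level is this: going from electronic energy to free energy (harmonic, 1 M) at B3LYP-D3(BJ)/ma-def2-SVP (with p functions on hydrogen) in a conductor-like polarizable continuum model of water raises the barrier, counted from the separated molecules, by 7.1 kcal/mol. The treatment after Grimme gives a 15.5 kcal/mol barrier in free energy (low modes after Grimme, 1 M) above the separated molecules at ωB97M-V/def2-TZVP//B3LYP-D3(BJ)/ma-def2-SVP (with p functions on hydrogen) in a conductor-like polarizable continuum model of water. There too the geometry level has its own figure: going from electronic energy to free energy (low modes after Grimme, 1 M) at B3LYP-D3(BJ)/ma-def2-SVP (with p functions on hydrogen) in a conductor-like polarizable continuum model of water raises the barrier, counted from the separated molecules, by 7.2 kcal/mol.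

The step leads to the hydroxy form of the ring. The path has a 1.6 kcal/mol reaction energy in electronic energy between the minima at the two ends of the path at B3LYP-D3(BJ)/ma-def2-SVP (with p functions on hydrogen) in a conductor-like polarizable continuum model of water. The step has a 0.2 kcal/mol reaction energy in electronic energy between the minima at the two ends of the path at ωB97M-V/def2-TZVP//B3LYP-D3(BJ)/ma-def2-SVP (with p functions on hydrogen) in a conductor-like polarizable continuum model of water.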